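Reactant end of the path, every bond still as drawn: `COC(=O)[C:3](/[CH:9]=[CH:8]/c1ccc(Br)cc1)=[N+:1]=[N-:5]`. Reading it off atom by atom. C3 is the carbon that carries the ester group. C3 is bonded to N1, and N1 to the terminal N5, with the formal plus charge on N1 and the formal minus charge on N5. C3 also carries C9, and C9 is double-bonded to C8. C9 bears one hydrogen. C8 bears one hydrogen and the bromophenyl group, with the bromine para to the chain on the benzene ring. The double bond is drawn with C3 and the bromophenyl group trans. Walking along the chain gives N5, N1, C3, C9, C8, with N5 at one end and C8 at the other.

Now both sides of the arrow, with labels: `COC(=O)[C:3](/[CH:9]=[CH:8]/c1ccc(Br)cc1)=[N+:1]=[N-:5]>>COC(=O)[C:3]1=[CH:9][C@@H:8](c2ccc(Br)cc2)[N:5]=[N:1]1`. The step drawn here, read from left to right, is a 1,5-electrocyclisation of a vinyldiazo compound to a 3H-pyrazole. The drawn product holds a five-membered ring. C3, C9, C8, N5 and N1 make up that ring, and the ester group stays on C3. C8 is now a stereocentre with its hydrogen and the bromophenyl group. Going through the two drawings bond by bond: C8-N5 forms, and that new bond closes the ring. C8-C9 drops to a single bond. C9-C3 rises to a double bond, and C3-N1 drops to a single bond. N1-N5 is drawn double on both sides of the arrow, and the charges drawn on N1 and N5 are gone in the product.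

Conventions for these notes: the level is B3LYP-D3(BJ)/def2-SVP in the gas phase and the energies are given in electronic energy, unless something else is named; a barrier is counted from the minimum at the reactant end of the path. By bond order is meant the Wiberg bond order in the IAO basis, by charge the IAO charge.

How high is the barrier to closing the ring? The calculation finds a 27.7 kcal/mol barrier in electronic energy above the minimum at the reactant end of the path at B3LYP-D3(BJ)/def2-SVP in the gas phase. Beside it goes a 27.9 kcal/mol barrier in electronic energy above the minimum at the reactant end of the path at ωB97M-V/def2-TZVP//B3LYP-D3(BJ)/def2-SVP in the gas phase.

Where along the path does the transition state lie? The transition state comes at 45% of the stretch of the path in which the bonds change. At that point look at C8-N5: 45% into the stretch of the path in which the bonds change, the electronic energy at B3LYP-D3(BJ)/def2-SVP in the gas phase stands at 27.7 kcal/mol above the minimum at the reactant end of the path; C8-N5 is 2.16 Å long (bond order 0.43). How far have the bond changes come at the transition state? Judged by how far the bond changes have come, the transition state is central. Where does C8-N5 reach the midpoint of its change? C8-N5 is half changed at 52% of the stretch of the path in which the bonds change. The path has a single stage.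

Then C8-N5 once more: 99% into the stretch of the path in which the bonds change, the electronic energy at B3LYP-D3(BJ)/def2-SVP in the gas phase stands at 14.8 kcal/mol above the minimum at the reactant end of the path; C8-N5 is 1.57 Å long (bond order 0.93). At 99% of that stretch the path is not yet at its end: the energy there lies 6.8 kcal/mol above the minimum at the product end of the path. The step has a reaction energy in electronic energy between the minima at the two ends of the path at B3LYP-D3(BJ)/def2-SVP in the gas phase that comes to 8.0 kcal/mol. On the same geometries the more reliable ωB97M-V/def2-TZVP gives this step a reaction energy of -2.2 kcal/mol. Whether the step is uphill or downhill therefore depends on the level.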